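Take the drawn step `COC[C:8]#[N+:9][N-:7]C.FC(F)(F)[C:6]#[N:1]>>COC[c:8]1[n:9][n:7](C)[c:6](C(F)(F)F)[n:1]1`: the bonds to make are C8-N1 and N7-C6. C8-N9 and N1-C6 are triple bonds on the left and ring bonds on the right. Every atom of both molecules ends up in the product, so nothing leaves.

The step drawn here, read from left to right, is a 1,3-dipolar cycloaddition of a nitrile imine to a cyano group. Partner A is `C[N-:7][N+:9]#[C:8]COC`, which bears N7, C8 and N9, and partner B is `[N:1]#[C:6]C(F)(F)F`, which bears N1 and C6. On partner A, C8 carries a methoxymethyl group and N7 a methyl group, while N9 stands between them and gets no new partner. On partner B, C6 carries the trifluoromethyl group and N1 carries only its bond to C6. The new bonds therefore pair the carbon bearing the methoxymethyl group with the bare nitrogen, and the methylated nitrogen with the carbon bearing the trifluoromethyl group. The product, `COCc1nc(C(F)(F)F)n(C)n1`, has a five-membered ring.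

How long are the two new bonds at the saddle point? The optimised structure has 2.34 Å for C8-N1 and 2.13 Å for N7-C6 at the transition state. For comparison, the path ends with C8-N1 at 1.37 Å at the product end of the path and N7-C6 at 1.36 Å.

The charges are IAO charges and the bond orders are of Wiberg's kind, in the IAO basis, at B3LYP-D3(BJ)/def2-SVP. How far have the new bonds come by the saddle point? The computed structure shows C8-N1 with a bond order of 0.18 at the transition state and N7-C6 with a bond order of 0.26. Put as progress, the two forming bonds have made 16% of their change in bond order on average. The saddle point is early, and along the path the bonds change in one stage.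

Which partner gives electrons on the way there? In the calculation, partner A has given up 0.18 e of charge at the transition state, and partner B has taken up 0.18 e of charge at the transition state. At one of the atoms that must bond, the path opens with C8 with a charge of -0.06 e at the reactant end of the path and reaches C8 with a charge of 0.06 e at the transition state. Turning to the frontier orbitals, the gap from the HOMO of partner B to the LUMO of partner A at B3LYP-D3(BJ)/def2-SVP, 10.2 eV, is larger than the gap from the HOMO of partner A to the LUMO of partner B at B3LYP-D3(BJ)/def2-SVP, 5.1 eV.

Now for the energies. Unless the sentence names something else, read every energy as electronic energy at ωB97M-V/def2-TZVP on geometries from B3LYP-D3(BJ)/def2-SVP in the gas phase and every barrier as measured from the complex of the two partners. What does it cost to bend each partner into the shape it has at the saddle point? For this step, the electronic distortion energy of partner B at B3LYP-D3(BJ)/def2-SVP in the gas phase, 5.4 kcal/mol, is smaller than that of partner A, 11.3 kcal/mol. Against that cost stands an electronic interaction energy of -20.2 kcal/mol between the two distorted partners at the transition state at B3LYP-D3(BJ)/def2-SVP in the gas phase.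

How high is the climb from the complex? The calculation gives a barrier of 6.5 kcal/mol at ωB97M-V/def2-TZVP//B3LYP-D3(BJ)/def2-SVP in the gas phase, in electronic energy, above the complex of the two partners.

And where does the step end? The path closes with a reaction energy of -88.1 kcal/mol at ωB97M-V/def2-TZVP//B3LYP-D3(BJ)/def2-SVP in the gas phase, in electronic energy, between the minima at the two ends of the path.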